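The cation `[CH2:7]=[CH:4][C+]([CH:1]=[CH2:9])c1c(F)c(F)c(F)c(F)c1F` carries its formal positive charge on a central carbon that bears three groups: a pentafluorophenyl ring and two vinyl groups. C1 and C4 are the vinyl carbons attached to that centre, and C9 and C7 are their methylene ends. The new bond C7-C9 forms between those ends, while C7-C4 and C1-C9 each drop to a single bond and the bond from the central carbon to C1 (or the equivalent C4) rises to a double bond. The product `Fc1c(F)c(F)c(C2=CCC[CH+]2)c(F)c1F` holds a five-membered ring, with the aryl group on one of its carbons.

The forecaster reasoned that the pentafluorophenyl ring would give the cation scant stabilization. It expected the cation to sit fairly high and to be comparatively easy to leave. The forecaster pictured the two ends turning toward each other in a conrotatory sense. It expected the lost delocalization to be repaid early by the developing bond. The forecaster judged that the unsubstituted ends and the aryl group should keep the barrier below that of a donor-stabilized cation. The forecaster reasoned that a carbon-carbon sigma bond gained for one pi bond should outweigh the reduced conjugation. It concluded that the product should lie clearly below the open cation.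

To put numbers on the step, unless something else is named, an energy here is an electronic energy at ωB97M-V/def2-TZVP on geometries from B3LYP-D3(BJ)/def2-SVP in the gas phase, and a barrier is counted from the reactant at its lowest located minimum. The calculation finds a barrier in electronic energy above the reactant at its lowest located minimum at ωB97M-V/def2-TZVP//B3LYP-D3(BJ)/def2-SVP in the gas phase that comes to 7.0 kcal/mol. Concerning the height of the saddle point, the blind forecast of 14.0 kcal/mol for the barrier in electronic energy above the reactant at its lowest located minimum at ωB97M-V/def2-TZVP//B3LYP-D3(BJ)/def2-SVP in the gas phase was 7.0 kcal/mol too high. Across the whole step stands a -19.7 kcal/mol reaction energy in electronic energy between the separate, relaxed molecules of the two sides at ωB97M-V/def2-TZVP//B3LYP-D3(BJ)/def2-SVP in the gas phase. The blind forecast of -15.0 kcal/mol for the reaction energy in electronic energy between the separate, relaxed molecules of the two sides at ωB97M-V/def2-TZVP//B3LYP-D3(BJ)/def2-SVP in the gas phase was 4.7 kcal/mol too high.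

The barrier is one number among several for the same saddle point, each belonging to its own kind of energy. Next comes a barrier in electronic energy with zero-point energy above the reactant at its lowest located minimum at ωB97M-V/def2-TZVP//B3LYP-D3(BJ)/def2-SVP in the gas phase that comes to 6.4 kcal/mol. Going from electronic energy to electronic energy with zero-point energy at B3LYP-D3(BJ)/def2-SVP in the gas phase moves the barrier, counted from the reactant at its lowest located minimum, by 0.6 kcal/mol, which counts as about the same. Enthalpy brings a barrier in enthalpy above the reactant at its lowest located minimum at ωB97M-V/def2-TZVP//B3LYP-D3(BJ)/def2-SVP in the gas phase that comes to 5.8 kcal/mol. Going from electronic energy to enthalpy at B3LYP-D3(BJ)/def2-SVP in the gas phase lowers the barrier, counted from the reactant at its lowest located minimum, by 1.2 kcal/mol. The harmonic treatment of the free energy gives a barrier in free energy (harmonic, 1 atm) above the reactant at its lowest located minimum at ωB97M-V/def2-TZVP//B3LYP-D3(BJ)/def2-SVP in the gas phase that comes to 6.9 kcal/mol. Treating the low modes after Grimme leaves a barrier in free energy (low modes after Grimme, 1 atm) above the reactant at its lowest located minimum at ωB97M-V/def2-TZVP//B3LYP-D3(BJ)/def2-SVP in the gas phase that comes to 6.8 kcal/mol. The standard state of a free energy names the reference concentration or pressure of each species, and for dissolved species this is a fixed molar concentration. Changing the standard state gives, for the harmonic case, a barrier in free energy (harmonic, 1 M) above the reactant at its lowest located minimum at ωB97M-V/def2-TZVP//B3LYP-D3(BJ)/def2-SVP in the gas phase that comes to 6.9 kcal/mol, and for the treated low modes a barrier in free energy (low modes after Grimme, 1 M) above the reactant at its lowest located minimum at ωB97M-V/def2-TZVP//B3LYP-D3(BJ)/def2-SVP in the gas phase that comes to 6.8 kcal/mol.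

The functional and basis set can be varied in turn on unchanged geometries. Keeping the structures of the saddle point and of the minima on both sides as B3LYP-D3(BJ)/def2-SVP gave them, the barrier in electronic energy above the reactant at its lowest located minimum in the gas phase is 9.4 kcal/mol at B3LYP-D3(BJ)/def2-SVP, 9.4 kcal/mol at B3LYP-D3(BJ)/def2-TZVP, 8.2 kcal/mol at ωB97X-D/def2-SVP, 8.1 kcal/mol at ωB97X-D/def2-TZVP and 7.0 kcal/mol at ωB97M-V/def2-TZVP. Three shifts then measure these results against the level that supplied the geometries. The basis set comes first, on the same functional: going from B3LYP-D3(BJ)/def2-SVP to B3LYP-D3(BJ)/def2-TZVP//B3LYP-D3(BJ)/def2-SVP, in electronic energy in the gas phase, moves the barrier, counted from the reactant at its lowest located minimum, by 0.0 kcal/mol, which counts as about the same. A change of functional on the same basis set is the second: going from B3LYP-D3(BJ)/def2-SVP to ωB97X-D/def2-SVP//B3LYP-D3(BJ)/def2-SVP, in electronic energy in the gas phase, lowers the barrier, counted from the reactant at its lowest located minimum, by 1.2 kcal/mol. Changing both is the third: going from B3LYP-D3(BJ)/def2-SVP to ωB97X-D/def2-TZVP//B3LYP-D3(BJ)/def2-SVP, in electronic energy in the gas phase, lowers the barrier, counted from the reactant at its lowest located minimum, by 1.3 kcal/mol.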